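Student: When this bicycle loses carbon dioxide, do its two bonds break together or one after the other?

Tutor: Good question, and the place to start is the drawing, so let us read it slowly: `CO[C:2]1=[CH:8][C@H:4]2[O:6][C:3](=O)[C@@H:7]1[C:9](OC)=[C:10]2C>>CO[c:2]1[cH:8][cH:4][c:10](C)[c:9](OC)[cH:7]1.O=[C:3]=[O:6]`. C4 and C7 are the two bridgeheads, each with one hydrogen, and three bridges of two atoms run between them. One bridge is C8 and C2, with a methoxy group on C2. Another is C10 and C9, with a methyl group on C10 and a second methoxy group on C9. The third is O6 and C3, and C3 also carries a carbonyl oxygen.

Now look at what stands around each bridgehead. C7 is bonded to C3, C2 and C9, and both C2 and C9 bear a methoxy group. C4 is bonded to O6, C8 and C10; C10 bears the methyl group and C8 bears a hydrogen.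

As drawn, C7-C3 breaks and C4-O6 breaks, and O6-C3 rises to a double bond. The carbons C2, C8, C4, C10, C9 and C7 stay behind as the ring of `COc1ccc(C)c(OC)c1`, and C3 leaves with both its oxygens as `O=C=O`.

As drawn, from left to right, this step is a retro-Diels-Alder loss of carbon dioxide from the bicyclic adduct of a 2-pyrone and an alkyne.

Before we walk along the path, we need two conventions. Throughout, energies are given in electronic energy at B3LYP-D3(BJ)/def2-SVP in the gas phase, unless something else is named, and a barrier is counted from the minimum at the reactant end of the path. In the same way, the bond orders are of Wiberg's kind, in the IAO basis.

Watch C4 and O6, and beside them C7 and C3. At 25% of the stretch of the path in which the bonds change the electronic energy at B3LYP-D3(BJ)/def2-SVP in the gas phase is 9.4 kcal/mol above the minimum at the reactant end of the path, with C7-C3 at 1.64 Å (bond order 0.78), C4-O6 at 1.87 Å (0.52).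

Where does the transition state lie? The transition state comes at 29% of the stretch of the path in which the bonds change.

And how do C7-C3 and C4-O6 compare there? At the transition state, C7-C3 is less advanced than C4-O6. The two breaking bonds have made 32% of their change in bond order at the transition state, on average: by that measure (under 40% early, over 60% late) it is early; where it lies on the way, in per cent of the stretch, is another measure.

How high is that transition state? The calculation finds a 9.6 kcal/mol barrier in electronic energy above the minimum at the reactant end of the path at B3LYP-D3(BJ)/def2-SVP in the gas phase. Beside it stands a 13.8 kcal/mol barrier in electronic energy above the minimum at the reactant end of the path at ωB97M-V/def2-TZVP//B3LYP-D3(BJ)/def2-SVP in the gas phase.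

Now to your own question: do C4-O6 and C7-C3 change together, or one after the other? Along the path C4-O6 changes before C7-C3. C4-O6 is half changed at 31% of the stretch of the path in which the bonds change, while C7-C3 is half changed at 56% of that stretch. Along the path the bonds change in one stage.

Now follow C3 and O6, the two atoms of the leaving bridge, and the bonds that tied them to C7 and C4. At 99% of the stretch of the path in which the bonds change the electronic energy at B3LYP-D3(BJ)/def2-SVP in the gas phase is 28.8 kcal/mol below the minimum at the reactant end of the path, with C7-C3 at 2.38 Å (bond order 0.09), C4-O6 at 2.50 Å (0.01). The point at 99% of that stretch is not the path's end: its energy stands 23.6 kcal/mol above the minimum at the product end of the path. The step as drawn comes with a -52.4 kcal/mol reaction energy in electronic energy between the minima at the two ends of the path at B3LYP-D3(BJ)/def2-SVP in the gas phase.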